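The question is which bonds the step `FC(F)(F)[C:3]#[N+:9][CH-:5][C:6]1=[C:10]([CH3:4])CCC1>>FC(F)(F)/[CH:3]=[N:9]/[CH:5]=[C:6]1/CCC[C:10]1=[CH2:4]` makes and which it loses. The trifluoromethyl group sits on the nitrile carbon C3, which carries no hydrogen on the reactant side. The neighbouring nitrogen N9 bears the formal plus charge, and C5, the next atom along the chain, bears the formal minus charge and one hydrogen. C5 is attached to C6, a carbon of a five-membered carbocycle, and C6 is doubly bonded to C10, the ring carbon that bears the methyl carbon C4.

The step drawn here, read from left to right, is a [1,6] shift of hydrogen from a methyl group, cis to the dipole on the far carbon of the vinyl group, to the nitrile carbon of a C-vinyl nitrile ylide, giving a 2-azatriene.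

The reactant is a single neutral molecule with two opposite formal charges, a nitrile ylide whose vinyl group lies in the ring. The product has no formal charges, and its ring now bears a methylene end. One bond to hydrogen is new on the product side: H4-C3 forms, and C3 now bears the former H4. One bond to hydrogen is gone: H4-C4 breaks, and the methyl group on C10 becomes the methylene end. C4-C10 rises to a double bond, which lies outside the ring. C10-C6 drops to a single bond. C6-C5 rises to a double bond, which joins the ring to the chain. The triple bond at N9 is drawn as a carbon-nitrogen double bond to C3 on the product side, and the formal charges on N9 and C5 are gone.

A single level serves throughout, B3LYP-D3(BJ)/def2-SVP in the gas phase, for geometries and harmonic frequencies too; throughout this class one molecule becomes another; each reaction energy is the difference between the reactant and the product, each at its lowest located minimum: what the product side has, less what the reactant side has; 298.15 K, every species an ideal gas at 1 atm; the entropy term means minus the temperature times the entropy of the product side less that of the reactant side, so lost entropy shows as a plus. A correction of +2.3 kcal/mol leads from this step's reaction energy of -20.8 kcal/mol in electronic energy to -18.5 kcal/mol in free energy. Zero-point energy and thermal enthalpy give +0.2 kcal/mol of the correction, the entropy term +2.1 kcal/mol. Over all 17,607 computed steps in which one molecule becomes another, whatever their class, none larger than 26 non-hydrogen atoms, the corrections have +0.1 kcal/mol as their median, and four in five of them lie from -1.6 kcal/mol to +3.1 kcal/mol; a step of an unknown class can go by the rule by the count of molecules: its electronic reaction energy alone, with a margin of 3.0 kcal/mol. In this one class 166 steps are counted: median correction +2.2 kcal/mol, four fifths of them between +1.3 kcal/mol and +3.2 kcal/mol; the step told here stands inside that range. To estimate the reaction energy in free energy of a further step of this class, add 2.2 kcal/mol to its electronic reaction energy and allow a margin of 1.0 kcal/mol, the greatest distance from the median inside that range; at least four in five of the counted steps lie within it; it is the correction's spread that the margin measures: how accurate the reaction energy is at this level is another matter. Worked on this step, the rule by the count of molecules keeps -20.8 kcal/mol; the calculation has -18.5 kcal/mol; the two lie 2.3 kcal/mol apart, inside the count's margin of 3.0 kcal/mol. The class's rule on this step: -20.8 kcal/mol plus 2.2 kcal/mol gives -18.6 kcal/mol, which lies 0.1 kcal/mol from the computed -18.5 kcal/mol, inside the class's margin of 1.0 kcal/mol; the nearer estimate is the class's.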